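Question: which bonds change in each of the two reactions below, and what does the calculation give for each climb to the saddle point?

Answer: the starting structures are `[C:13](=[NH:4])=[CH2:8]` with `O=[CH:10][NH2:5]` in the first reaction, which ends as `[H]/[N:4]=[C:13](/[CH2:8][CH:10]=O)[NH2:5]`, and `[H]/N=[C:7]1/C[CH:3]1[OH:14]` with `O=[C:2]=[O:12]` in the second reaction, which ends as `[H]/N=[C:7](/C[CH:3]=[O:14])[C:2](=O)[OH:12]`. No atom in any of these structures is drawn with a formal charge.

Start with the first reaction, on the left of its arrow. One partner is a chain of three heavy atoms joined by two adjacent double bonds: a methylene end at C8, a middle carbon C13, and an imine nitrogen N4 that carries one hydrogen. The other partner is formamide: C10 bears a doubly bonded oxygen, one hydrogen and the amino nitrogen N5. Across the arrow the amino group stands on C13 and no longer on C10, and C10 with its oxygen stands on C8. C8-C10 forms, C13-N5 forms and N5-C10 breaks. C8-C13 drops to a single bond, while C13-N4 is drawn double on both sides. The product has an imine carbon C13 that holds N4, the amino nitrogen N5 and the methylene C8, and C8 is bonded to the aldehyde carbon C10. Every hydrogen of this reaction stays on the atom that bore it: on C8, on N4, on C10 and on N5. At the transition state C8, C10, N5 and C13 make up a ring of four atoms, and C13-N4 stands outside it.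

The second reaction opens with a three-membered carbon ring. Its ring atoms are C7, C3 and an unlabelled methylene carbon. C7 bears a doubly bonded imine nitrogen with its hydrogen, and C3 bears one hydrogen and a hydroxyl group, made of O14 and H14. The partner is carbon dioxide, with C2 between two doubly bonded oxygens, one of them O12. Across the arrow C2-C7 forms and C7-C3 breaks, and the ring is open. O14-H14 breaks and O12-H14 forms, with the former H14 now on O12. C3-O14 rises to a double bond and C2-O12 drops to a single bond. The product has a carboxylic acid group at C2, bonded to C7, and an aldehyde group at C3, and the unlabelled methylene links C7 to C3. The remaining hydrogens stand on that methylene, on the imine nitrogen and on C3, and they stay there. At the transition state the reacting atoms C2, C7, C3, O14, H14 and O12 make a ring of six atoms.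

Read side by side, the two products share one stretch of structure: an imine carbon bonded to a methylene that carries an aldehyde group. The third group on that imine carbon is an amino group at the end of the first reaction and a carboxylic acid group at the end of the second. Each reaction forms one new carbon-carbon bond. Each also forms one further bond, carbon to nitrogen in the first reaction and oxygen to hydrogen in the second. What breaks is a carbon-nitrogen bond in the first reaction, and a carbon-carbon bond and an oxygen-hydrogen bond in the second. The starting structures of the first reaction hold no ring, and those of the second hold one.

Put side by side, in the second reaction a hydrogen is among the atoms whose bonds form or break, in the first reaction none is; both start from two molecules and end as one; the two are paired because their electronic barriers lie within 5.0 kcal/mol, their heavy atoms within three, they share no molecule and are not of one class.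

Each barrier is counted from the separated molecules; all stand at ωB97M-V/def2-TZVP on geometries from B3LYP-D3(BJ)/def2-SVP in the gas phase. Zero-point and thermal terms come from a frequency calculation at B3LYP-D3(BJ)/def2-SVP, at 298.15 K.

The barrier of the first reaction, kind by kind, in kcal/mol: 45.7 (electronic energy), 48.3 (with zero-point energy), 46.7 (enthalpy), 60.2 (free energy, harmonic, 1 atm), 58.4 (free energy, low modes after Grimme, 1 M).

From electronic energy to free energy, the second reaction's barrier in kcal/mol reads 43.5 (electronic energy), 42.8 (zero-point energy added), 41.8 (enthalpy), 53.3 (free energy, harmonic, 1 atm), 51.5 (free energy, low modes after Grimme, 1 M).

From 1 atm to 1 M both free-energy barriers fall by 1.9 kcal/mol at 298.15 K (RT ln 24.46): in each reaction two molecules become one saddle point. What is left of the last step once the standard state is set aside, +0.1 in the first reaction and +0.1 kcal/mol in the second, is the low modes' treatment after Grimme.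

The first reaction's barrier is the higher in both: by 2.2 kcal/mol in electronic energy and by 6.9 kcal/mol in free energy (low modes after Grimme, 1 M), a gap wider by 4.7 kcal/mol. Zero-point energy changes the first reaction's barrier less the second's by +3.3, the step to enthalpy by -0.6, the step to free energy by +2.0 and the last step by 0.0 kcal/mol; a plus raises the first reaction's barrier against the second's. Of the four steps zero-point energy moves the gap most; among pairs of this kind (a hydrogen at the changing bonds in one reaction alone; both from two molecules to one) chosen as this one is, computed alike, in which one step leads at all, it is that step in 57 of every 100; zero-point energy and the step to enthalpy pull against each other. With zero-point energy the second reaction's barrier changes by -0.7 and the first reaction's by +2.6 kcal/mol: the lower step is the second reaction's.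

In the second reaction O14-H14, the bond that breaks, is the bond of the hydroxyl group on C3 of the three-membered ring as drawn.

As drawn, the first reaction starts with six bonds to hydrogen, the second with five. The first reaction has six modes above 2,500 cm-1 in the two separate molecules and six at the saddle point; the second has five and four; in both the first count equals the number of bonds to hydrogen atoms; in the second reaction one bond to hydrogen breaks, O14-H14, and one such mode is missing at the saddle point; in the first reaction none breaks and none is missing.

The first reaction's zero-point step has -0.2 from the modes above 2,500 cm-1 and +2.8 kcal/mol from all other modes together, the second's -5.6 and +4.9 kcal/mol: the part of the modes above 2,500 cm-1 is the lower in the second reaction.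

In this pair, as in 67 of 100 of its kind, the lower zero-point step is that of the reaction with a hydrogen among the atoms whose bonds form or break; here every pair of the kind is counted, whichever step leads, and only the two zero-point steps are compared.

Stretches of bonds to hydrogen make up the modes above 2,500 cm-1; the second reaction's saddle point has one such stretch fewer than the two separate molecules, that of the bond to hydrogen that breaks, and that stretch's zero-point energy comes off the barrier; all other modes together close again 2.1 kcal/mol of the gap of 5.4 kcal/mol that the modes above 2,500 cm-1 put between the two zero-point steps.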